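Take the step `C[CH2:3][CH2:6][CH2:5][C:1](=O)C=O>>[CH2:5]=[CH2:6].C[CH2:3][C:1](=O)C=O`, in which a keto aldehyde gives up ethene and leaves a chain that is two carbons poorer. How high is the barrier above the reactant, and what are the lengths of C3-C1, C5-C1 and C6-C3 at the transition state? The saddle point and the energies are the RGD1 data set's: electronic energies at B3LYP-D3/TZVP in the gas phase, each side as the set optimised it, each molecule on its own. The set assigned the saddle point to this reaction with a trained classifier and reports no path followed from it at a DFT level. Bond orders (Wiberg, IAO basis) and IAO charges are ours, at B3LYP-D3(BJ)/def2-SVP on the set's geometries.

Read the structures side by side. In the reactant, the ketone carbon C1 holds the methylene C5, C5 holds C6, and C6 holds C3, which carries the terminal methyl group. In the products, C5 and C6 are the two carbons of ethene, and C3 is bonded directly to C1. So C5-C1 breaks, C6-C3 breaks, and C3-C1 forms, while C5-C6 rises to a double bond. The four reacting atoms C1, C5, C6 and C3 form a ring of four atoms at the transition state.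

How are the three bonds stretched in that ring? The optimised saddle point has lengths of 2.05 Å for C3-C1 and 1.72 Å for C5-C1 and 2.49 Å for C6-C3 at the transition state. Which of the two breaking bonds has changed further? On that point, C6-C3 is further along than C5-C1 at the transition state, and the bond order of C5-C1 at the transition state, 0.63, is larger than that of C6-C3, 0.20. How much double-bond character does the ethene unit show? The calculation finds a C5-C6 bond order of 1.29 at the transition state.

What does it cost to reach this ring? The computed answer is an 85.0 kcal/mol barrier above the reactant. Where do the two products stand in energy? The step has a 22.7 kcal/mol reaction energy. For the back reaction, ethene and the keto aldehyde meet a reverse barrier above the separate products that comes to 62.3 kcal/mol.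

In short: a barrier of 85.0 kcal/mol above the reactant at B3LYP-D3/TZVP; C3-C1 at 2.05 Å and C5-C1 at 1.72 Å and C6-C3 at 2.49 Å at the transition state.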